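What does this step do to its atoms, bond by bond, and what barrier comes with it?

Start with the groups on the reacting atoms in `CS[C:5](=[S:4])[O:6][CH2:2][C@@H:7](C)c1ccc(F)cc1>>CS[C:5]([SH:4])=[O:6].C[C:7](c1ccc(F)cc1)=[CH2:2]`. As drawn, from left to right, this step is a Chugaev elimination.

The reactant `CS[C:5](=[S:4])[O:6][CH2:2][C@@H:7](C)c1ccc(F)cc1` has two ends worth reading. At one end stands the carbon C5, which carries a methylthio group, the doubly bonded sulfur S4 and the singly bonded oxygen O6. That oxygen links C5 to the methylene carbon C2. At the other end, joined to C2, stands C7, a stereocentre as drawn, which bears a methyl group, a para-fluorophenyl group and the hydrogen H7.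

The drawing calls for one bond to form and two to break. The H7-C7 bond breaks, the H7-S4 bond forms, and the C2-O6 bond breaks, which parts the reactant into two molecules. At the saddle point the reacting atoms form a ring of six atoms.

One of the two molecules is the alkene `[CH2:2]=[C:7](C)c1ccc(F)cc1`. In it C7-C2 rises to a double bond, C2 is a terminal methylene, and C7 has lost its hydrogen and its stereocentre. The other is `CS[C:5](=[O:6])[SH:4]`. In it O6-C5 rises to a double bond, C5-S4 drops to a single bond, and S4 now bears the former H7.

Counted from the reactant at its lowest located minimum: electronic energies, gas phase, geometries from B3LYP-D3(BJ)/def2-SVP throughout. Between M06-2X/def2-TZVP and ωB97M-V/def2-TZVP this step's barrier moves by -1.4 kcal/mol: from 45.8 kcal/mol to 44.4 kcal/mol. Of its class 105 steps are computed alike: for them that move has a median of -1.6 kcal/mol, and eight of ten lie between -2.0 kcal/mol and -1.1 kcal/mol: this step lies inside that span. For a next step of this class computed alike, add the class's median to its barrier at M06-2X/def2-TZVP and allow 0.5 kcal/mol either way for the barrier at ωB97M-V/def2-TZVP: eight of ten or more of the counted steps lay inside. Two distances for this step: 1.4 kcal/mol between its barriers at M06-2X/def2-TZVP and at ωB97M-V/def2-TZVP as they stand, 0.2 kcal/mol once the median is added (44.2 kcal/mol): the latter is within the allowance. The 105 steps counted do not include this step.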